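We begin with the bonds that change in this step: `[Rh+2:5]<-1<-2<-3<-4(<-[n:4]5c(-c6[cH:3]n(-c7ccc(O)cc7)nn6)ccc6ccn(C)c(c56)=O)([O:1]C(=[O:2])C)<-[cH-]5[cH]1[cH]4[cH]2[cH]35>>[Rh+2:5]<-1<-2<-3<-45(<-[n:4]6c(-c7nnn([c:3]75)-c5ccc(O)cc5)ccc5ccn(C)c(=O)c65)(<-[cH]5[cH]4[cH-]3[cH]2[cH]15)<-[O:1]=C([OH:2])C`. In the drawing Rh5-C3 and H3-O2 form while C3-H3 breaks. As drawn, the step is a metalation of an aromatic carbon by rhodium, with the proton passed to a bound carboxylate. Arrows mark ligand atoms that lend electrons to the metal, and arrows from neighbouring carbons stand together for one side-on hold. OrbMol v2 (a neural network potential) yielded the geometries and energies. At the start Rh5 carries cyclopentadienyl and acetate. Rh5 also carries N4, a ring nitrogen of a fused pair of rings, and the triazole on the neighbouring carbon bears C3 with H3. O1 ties the acetate to Rh5, and O2 stands free. At the start C3 touches Rh5, a contact that is not drawn. Opening the carboxylate chelate comes before this step and is not in the barrier.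

The forecaster saw the drawing, the kind of step and a note on the starting form, and no number. It read the metal as a cationic, electron-poor centre, with the singly bound acetate leaving O2 free to reach H3. The existing touch at C3 suggested that the triazole had only to tilt further in while O2 swung across. It judged H3 unusually acidic on its electron-poor triazole and counted the five-membered chelate of Rh5, N4 and C3 as favourable, and the unsubstituted cyclopentadienyl ring left the metal electrophilic and uncrowded. Those reasons pointed to a low barrier. It pictured a six-membered concerted transfer with the metal-carbon bond almost formed and the proton about midway, a little nearer carbon, as an acidic hydrogen leaves early. For the end it weighed a strong metal-azolyl bond against a weaker neutral donor at O1 and some lost charge stabilisation, and it settled on a moderately downhill step.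

Now we test that picture, bond by bond. Rh5-C3 is 2.63 Å at the start, 2.21 Å at the saddle point and 2.00 Å at the end. The guess for Rh5-C3 at the saddle point, 2.19 Å, turned out 0.02 Å too short. C3-H3 moves from 1.08 Å at the start to 1.32 Å in the transition state. The guess of 1.33 Å for C3-H3 at the transition state came out 0.01 Å too long. H3-O2 is 1.29 Å at the saddle and 0.98 Å at the end, and the angle C3-H3-O2 measures 174° at the saddle. At the saddle point Rh5-N4 measures 2.20 Å; it is 2.14 Å at the start and 2.21 Å at the end. Rh5-O1 moves from 2.04 Å through 2.08 Å in the transition structure to 2.14 Å. The complex bears a single positive charge, and the counterion was left out.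

OrbMol v2 was fitted to ωB97M-V/def2-TZVPD; a small network trained at that level on similar steps corrected the electronic energies. Zero-point energy is left out of the electronic energies, while a hydrogen moves in this step. Numbers mean gas-phase electronic energy, counted from the starting form. On the board we draw a climb of 10.4 kcal/mol to the saddle point. The barrier belongs to one initial conformer. For the barrier the guess was 10.0 kcal/mol, 0.4 kcal/mol too low. Counted from the start, the final form is 7.3 kcal/mol lower. For the end minus the start the forecast came to -6.0 kcal/mol, 1.3 kcal/mol too high.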